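The bonds to make in `FC(F)(F)[C:6]([CH:2]=[CH2:1])=[CH2:7].N#Cc1cccc([CH:4]=[O:9])c1>>N#Cc1cccc([C@@H:4]2[CH2:1][CH:2]=[C:6](C(F)(F)F)[CH2:7][O:9]2)c1` are C1-C4 and C7-O9. Nothing is drawn as breaking outright, but the existing framework has to reorganise: C1-C2 drops to a single bond, C6-C7 drops to a single bond and C4-O9 drops to a single bond, while C2-C6 rises to a double bond. C1 and C7 are the two methylene ends of the diene, and C4 and O9 are the carbon and oxygen of the aldehyde group. C6 carries the trifluoromethyl group, and C4 carries the benzene ring with the cyano group. The product ring holds six atoms: O9, C4, C1, C2, C6 and C7.

As drawn, from left to right, this step is a hetero-Diels-Alder reaction of a diene with a heterodienophile.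

The saddle point is exo, and its reacting atoms form a ring of six atoms. The saddle point and the minima on both sides were optimised at B3LYP-D3(BJ)/def2-SVP, and every other level here is a single point on those geometries. Open questions for these notes: how high is the barrier at the geometry's own level, what does each other level give on the same structures, and how far does each number sit from the first one?

The setting, unless another is named: electronic energy, B3LYP-D3(BJ)/def2-SVP, the gas phase, with a barrier measured from the separated molecules.

In the calculation, the geometry's own level gives a 19.7 kcal/mol barrier in electronic energy above the separated molecules at B3LYP-D3(BJ)/def2-SVP in the gas phase. The opening single point comes out with a 27.0 kcal/mol barrier in electronic energy above the separated molecules at B3LYP/6-31G(d)//B3LYP-D3(BJ)/def2-SVP in the gas phase. Keeping that basis set, the next level yields an 18.9 kcal/mol barrier in electronic energy above the separated molecules at B3LYP-D3(BJ)/6-31G(d)//B3LYP-D3(BJ)/def2-SVP in the gas phase. A change of functional on that basis set brings a 21.9 kcal/mol barrier in electronic energy above the separated molecules at M06-2X/6-31G(d)//B3LYP-D3(BJ)/def2-SVP in the gas phase. That same functional on a second basis set has a 23.5 kcal/mol barrier in electronic energy above the separated molecules at M06-2X/6-311+G(d,p)//B3LYP-D3(BJ)/def2-SVP in the gas phase. The closing level, on the second basis set as well, has a 24.7 kcal/mol barrier in electronic energy above the separated molecules at ωB97X-D/6-311+G(d,p)//B3LYP-D3(BJ)/def2-SVP in the gas phase.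

Now the other end of the path: where does the closed ring lie relative to the two separate starting molecules? The geometry's own level gives a reaction energy that comes to -26.3 kcal/mol in electronic energy between the separate, relaxed molecules of the two sides at B3LYP-D3(BJ)/def2-SVP in the gas phase. The opening single point has a reaction energy that comes to -19.7 kcal/mol in electronic energy between the separate, relaxed molecules of the two sides at B3LYP/6-31G(d)//B3LYP-D3(BJ)/def2-SVP in the gas phase. Next on that basis set comes a reaction energy that comes to -25.8 kcal/mol in electronic energy between the separate, relaxed molecules of the two sides at B3LYP-D3(BJ)/6-31G(d)//B3LYP-D3(BJ)/def2-SVP in the gas phase. The change of functional brings a reaction energy that comes to -32.1 kcal/mol in electronic energy between the separate, relaxed molecules of the two sides at M06-2X/6-31G(d)//B3LYP-D3(BJ)/def2-SVP in the gas phase. On the second basis set, that functional yields a reaction energy that comes to -28.3 kcal/mol in electronic energy between the separate, relaxed molecules of the two sides at M06-2X/6-311+G(d,p)//B3LYP-D3(BJ)/def2-SVP in the gas phase. The closing level comes out with a reaction energy that comes to -27.4 kcal/mol in electronic energy between the separate, relaxed molecules of the two sides at ωB97X-D/6-311+G(d,p)//B3LYP-D3(BJ)/def2-SVP in the gas phase.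

Back to the saddle point, for the shifts, taking the levels in the same order. For the opening single point, with B3LYP-D3(BJ)/def2-SVP as the reference, B3LYP/6-31G(d)//B3LYP-D3(BJ)/def2-SVP gives a barrier, counted from the separated molecules, that is 7.3 kcal/mol higher, in electronic energy in the gas phase. Keeping that basis set, with B3LYP-D3(BJ)/def2-SVP as the reference, B3LYP-D3(BJ)/6-31G(d)//B3LYP-D3(BJ)/def2-SVP moves the barrier, counted from the separated molecules, by no more than 0.8 kcal/mol, in electronic energy in the gas phase: the two values count as about the same. For the change of functional on that basis set, with B3LYP-D3(BJ)/def2-SVP as the reference, M06-2X/6-31G(d)//B3LYP-D3(BJ)/def2-SVP gives a barrier, counted from the separated molecules, that is 2.2 kcal/mol higher, in electronic energy in the gas phase. On the second basis set, with B3LYP-D3(BJ)/def2-SVP as the reference, M06-2X/6-311+G(d,p)//B3LYP-D3(BJ)/def2-SVP gives a barrier, counted from the separated molecules, that is 3.8 kcal/mol higher, in electronic energy in the gas phase. And for the closing level, with B3LYP-D3(BJ)/def2-SVP as the reference, ωB97X-D/6-311+G(d,p)//B3LYP-D3(BJ)/def2-SVP gives a barrier, counted from the separated molecules, that is 5.0 kcal/mol higher, in electronic energy in the gas phase.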